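`C/[CH:9]=[S+:4]/[O-:2].C[C:7]#[C:6]c1ccoc1>>C[C@H:9]1[S:4][O:2][C:6](c2ccoc2)=[C:7]1C`

`N#CC/[CH:9]=[S+:4]/[O-:2].C[C:7]#[C:6]c1ccoc1>>C[C:7]1=[C:6](c2ccoc2)[O:2][S:4][C@H:9]1CC#N`

The two reactions shown share their class: either one, taken from left to right as drawn, is a 1,3-dipolar cycloaddition of a sulfine (a thiocarbonyl oxide) to an alkyne.

The single change between the two reactions is the group on C9: a methyl group in the methyl member, a cyanomethyl group in the cyanomethyl member, where a methylene carbon joins C9 to a cyano group. On the left-hand side of each reaction stand two molecules. One is the sulfine, with C9 double-bonded to S4, a positive formal charge on S4 and a negative one on O2. The other is the alkyne, the same in both members, with a triple bond between C7 and C6, a methyl group on C7 and a furan ring on C6. On the right-hand side stands one molecule, a five-membered ring of sulfur, oxygen and three carbons. It has two bonds that the left-hand side lacks: C9-C7 and O2-C6. C9-S4 drops to a single bond, C7-C6 is a double bond in the ring, and the formal charges on S4 and O2 are gone. No bond breaks. On both sides the changed group sits directly on C9, an atom whose bonds change; in the ring, C9 stands between S4 and C7. In the cyanomethyl member the cyano group is one carbon away from C9.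

For both members the reaction energy is taken between the separate, relaxed molecules of the two sides, right-hand side less left-hand side; the four reaction energies are electronic energies, computed for the gas phase; reaction energies are ranked with their signs, the more negative being the lower, and not ranked at 1.0 kcal/mol or less apart; structures are not part of the comparison: reactants and products are those optimised at B3LYP-D3(BJ)/def2-SVP for both levels.

The methyl member's reaction energy at B3LYP-D3(BJ)/def2-SVP amounts to -60.8 kcal/mol, the cyanomethyl member's to -65.5 kcal/mol, so that the cyanomethyl member lies 4.7 kcal/mol lower.

At ωB97M-V/def2-TZVP the reaction energy of the methyl member is -49.5 kcal/mol and that of the cyanomethyl member -54.1 kcal/mol; the cyanomethyl member's reaction energy is the lower of the two, by 4.6 kcal/mol.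

Run the cyanomethyl member's reaction forwards and the methyl member's backwards, on paper: the energy of that exchange is the cyanomethyl member's reaction energy less the methyl member's.

The methyl member's reaction energy shifts by +11.3 kcal/mol between B3LYP-D3(BJ)/def2-SVP and ωB97M-V/def2-TZVP; the cyanomethyl member's shifts by +11.4 kcal/mol; that takes the difference from -4.7 kcal/mol to -4.6 kcal/mol: a change of 0.1 kcal/mol.

In this class, where 566 pairs of 461 reactions are counted, signs aside, the median is 11.6 kcal/mol for a reaction energy's shift and 0.6 kcal/mol for a difference's change, and 1.8 kcal/mol bounds the change in eight pairs out of ten; a lower member is named at B3LYP-D3(BJ)/def2-SVP in 435 pairs; at ωB97M-V/def2-TZVP that member stays lower in 374, gives way in none, and the call is too close in 61; that count includes this pair.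

For one more pair from the class, take the difference at ωB97M-V/def2-TZVP to be its value at B3LYP-D3(BJ)/def2-SVP: within 1.8 kcal/mol of that value eight times out of ten; the ranking is kept in 374 of 435 ranked pairs; single reaction energies are shifted at least twice as much, 11.6 kcal/mol against 0.6 kcal/mol in the median; the 1.8 kcal/mol reflects how the differences scatter, not how accurate either level is.

Carried over unchanged, this pair's difference would be off by 0.1 kcal/mol, within the 1.8 kcal/mol allowed; at B3LYP-D3(BJ)/def2-SVP as at ωB97M-V/def2-TZVP, the lower reaction energy belongs to the cyanomethyl member.

How often such an estimate holds was counted on some computed cases of the class; for further cases it may hold less often.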